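Look first at which groups sit on the reacting atoms in this drawing: `C[Si](C)(C)C[N:1]=[N+:3]=[N-:2].N#C[C:9]#[C:5]C#N>>C[Si](C)(C)C[n:1]1[n:3][n:2][c:5](C#N)[c:9]1C#N`. As drawn, from left to right, this step is a 1,3-dipolar cycloaddition of an azide to an alkyne. What do you find at the azide `C[Si](C)(C)C[N:1]=[N+:3]=[N-:2]`? N1 carries a methylene group, and that methylene carbon is bonded to a silicon atom with three methyl groups. N3, in the middle of the azide chain, bears the formal positive charge, and the end atom N2 bears the formal negative one. And the alkyne `N#C[C:9]#[C:5]C#N`? Its triple bond joins C9 and C5, each of these two carbons carries one cyano group, and the two ends of the molecule are drawn alike. Which nitrogen meets which carbon? Two bonds form: N1-C9 and N2-C5. What do you get in the drawn product `C[Si](C)(C)C[n:1]1[n:3][n:2][c:5](C#N)[c:9]1C#N`? N1, N3, N2, C5 and C9 make a ring of five atoms, a triazole. C9-C5 is drawn as a triple bond on the left and as a ring bond on the right. The geometries are those optimised in the gas phase, and a solvent model enters by single-point energies on them; the barriers told here are electronic energies, all at B3LYP-D3(BJ)/def2-SVP; as its zero a barrier has the separated molecules. The barrier of this step is 8.1 kcal/mol in the gas phase, 7.9 kcal/mol in a conductor-like polarizable continuum model of acetonitrile; that makes a shift of -0.2 kcal/mol. Taking the 486 counted steps of the class together, the barrier shifts by a median of +2.0 kcal/mol, in eight of ten steps by +1.0 kcal/mol to +3.1 kcal/mol; this step is one of the counted; it lies below that span. With a further step of the class in view, add 2.0 kcal/mol to the value in the gas phase, and the result estimates that step's barrier in the conductor-like model of acetonitrile, in most cases within 1.1 kcal/mol, the span's greatest distance from the median; that margin is on the change of medium alone; the margin of this class is larger than half of its median shift (1.1 kcal/mol against 2.0 kcal/mol): in eight of ten counted steps the barrier shifts the same way, by +1.0 kcal/mol at one end and +3.1 kcal/mol at the other. For the step at hand, 8.1 kcal/mol plus 2.0 kcal/mol gives 10.1 kcal/mol; in the conductor-like model of acetonitrile the calculation finds 7.9 kcal/mol; the two lie 2.2 kcal/mol apart, outside the margin; the barrier in the gas phase, left as it is, lies 0.2 kcal/mol from the value computed in the conductor-like model of acetonitrile: nearer than the rule's estimate.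

How often such an estimate holds was counted on some computed cases of the class; for further cases it may hold less often.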